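Read off the drawing, `CC[N:7]=[N+:1]=[N-:4].Fc1ccccc1[C:2]#[CH:6]>>CC[n:7]1[n:1][n:4][cH:6][c:2]1-c1ccccc1F` makes two bonds, N7-C2 and N4-C6, and breaks none outright: N7, the azide nitrogen carrying the ethyl group, joins C2, the alkyne carbon bearing the fluorinated ring, and N4, the other end of the azide, joins C6, the alkyne carbon bearing hydrogen. The atoms N7, N1, N4, C6 and C2 then make up a five-membered ring. The step drawn here, read from left to right, is a 1,3-dipolar cycloaddition of an azide to an alkyne.

What has to be known before anyone quotes a barrier for this step? How high is the saddle point, counted from where, and in which kind of energy? Does the number stay put when the kind of energy changes?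

A convention comes first: unless something else is named, an energy here is an electronic energy at ωB97M-V/def2-TZVP on geometries from B3LYP-D3(BJ)/def2-SVP in the gas phase and a barrier is counted from the separated molecules. The calculation finds a barrier of 18.2 kcal/mol at ωB97M-V/def2-TZVP//B3LYP-D3(BJ)/def2-SVP in the gas phase, in electronic energy, above the separated molecules. Is that the number to quote? Every figure that comes next belongs to this same saddle point, so the question is only which kind of energy is being named.

What happens once the zero-point energy is counted? The saddle point stands at a barrier of 18.9 kcal/mol at ωB97M-V/def2-TZVP//B3LYP-D3(BJ)/def2-SVP in the gas phase, in electronic energy with zero-point energy, above the separated molecules. Going from electronic energy to electronic energy with zero-point energy at B3LYP-D3(BJ)/def2-SVP in the gas phase moves the barrier, counted from the separated molecules, by 0.7 kcal/mol: the two values count as about the same. And the enthalpy? Here the step shows a barrier of 18.5 kcal/mol at ωB97M-V/def2-TZVP//B3LYP-D3(BJ)/def2-SVP in the gas phase, in enthalpy, above the separated molecules. Going from electronic energy to enthalpy at B3LYP-D3(BJ)/def2-SVP in the gas phase moves the barrier, counted from the separated molecules, by 0.3 kcal/mol: the two values count as about the same.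

One quantity is still open. The free energy of activation is the free-energy difference between the saddle point and the separated molecules at a stated temperature and standard state, the quantity that enters a rate constant. What does the harmonic treatment give? The calculation has a barrier of 31.1 kcal/mol at ωB97M-V/def2-TZVP//B3LYP-D3(BJ)/def2-SVP in the gas phase, in free energy (harmonic, 1 atm), above the separated molecules. Going from electronic energy to free energy (harmonic, 1 atm) at B3LYP-D3(BJ)/def2-SVP in the gas phase raises the barrier, counted from the separated molecules, by 12.9 kcal/mol.

Does the treatment of the low modes alter that figure? Grimme's treatment brings a barrier of 32.2 kcal/mol at ωB97M-V/def2-TZVP//B3LYP-D3(BJ)/def2-SVP in the gas phase, in free energy (low modes after Grimme, 1 atm), above the separated molecules. And what of the standard state? The harmonic free energy then comes to a barrier of 29.2 kcal/mol at ωB97M-V/def2-TZVP//B3LYP-D3(BJ)/def2-SVP in the gas phase, in free energy (harmonic, 1 M), above the separated molecules. With both choices made, the step shows a barrier of 30.3 kcal/mol at ωB97M-V/def2-TZVP//B3LYP-D3(BJ)/def2-SVP in the gas phase, in free energy (low modes after Grimme, 1 M), above the separated molecules. Going from electronic energy to free energy (low modes after Grimme, 1 M) at B3LYP-D3(BJ)/def2-SVP in the gas phase raises the barrier, counted from the separated molecules, by 12.1 kcal/mol.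

Where does the step lead? The triazole ring closes with a -70.5 kcal/mol reaction energy at ωB97M-V/def2-TZVP//B3LYP-D3(BJ)/def2-SVP in the gas phase, in electronic energy, between the minima at the two ends of the path. The calculation also has a -68.2 kcal/mol reaction energy at B3LYP-D3(BJ)/def2-SVP in the gas phase, in electronic energy, between the minima at the two ends of the path.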